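`CC[C:7](/[CH:3]=[N:5]/c1ccc(C(C)=O)cc1)=[N+:2]=[N-:6]`

N5-N6 is the one bond that has to be made in `CC[C:7](/[CH:3]=[N:5]/c1ccc(C(C)=O)cc1)=[N+:2]=[N-:6]>>CC[c:7]1[cH:3][n:5](-c2ccc(C(C)=O)cc2)[n:6][n:2]1`, and the drawing marks no bond as one that has to be broken outright.

The step drawn here, read from left to right, is a ring closure of an alpha-diazoimine to a 1,2,3-triazole.

What is the starting molecule? It is a single open chain. C7 bears an ethyl group and is drawn with a double bond to N2, and N2 in turn has a double bond to the end nitrogen, N6. N2 carries a formal positive charge and N6 a formal negative charge. C7 also has a single bond to C3, a carbon that bears one hydrogen.

What stands at the other end of the chain? C3 has a double bond to N5, the imine nitrogen. N5 bears a benzene ring, and the para position of that ring carries an acetyl group. The two atoms to be joined are therefore N5, at the imine end, and N6, at the diazo end.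

Which drawn bonds change? N5-N6 forms and closes the chain on itself. In the same step, N5-C3 and C7-N2 each drop to a single bond and C3-C7 rises to a double bond.

What is new in the product? It holds a five-membered ring of three nitrogens and two carbons. N5 now bears the new bond to N6 beside its acetylphenyl group, and N2 and N6 carry no formal charge.

B3LYP-D3(BJ)/def2-SVP for energies, geometries and harmonic frequencies alike, an ideal gas at 298.15 K and 1 atm; in this class one molecule passes through the saddle point, and barriers count from the minimum at the reactant end of the path.

To the electronic barrier are added the changes in zero-point energy and thermal enthalpy and the entropy term, which is minus the temperature times the change in entropy.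

+0.4 kcal/mol: that is the correction of this step, whose barrier is 7.0 kcal/mol in electronic energy and 7.4 kcal/mol in free energy.

Taken alone the entropy term amounts to +1.3 kcal/mol; with one molecule, translation is kept and rotation nearly so, and what changes is vibration.

+0.8 kcal/mol is the median correction over 39 of the class's steps, and +0.2 kcal/mol to +1.1 kcal/mol holds four in five of them; the step told here lies inside that range.

With 0.8 kcal/mol added, the electronic barrier met the barrier in free energy within 0.6 kcal/mol in at least four of five counted steps; the same serves for a further step of the class.

On this step the rule predicts 7.8 kcal/mol, the calculation finds 7.4 kcal/mol, 0.4 kcal/mol away, inside the margin.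

How often such an estimate holds was counted on some computed cases of the class; for further cases it may hold less often.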